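`CC[CH2:4][C@:7]([O-:9])([O:2]C)[C:5](CC)=[O:1]`

I begin with the atoms that react. C7 carries the oxide oxygen O9, a methoxy group through O2, and a propyl group through its methylene end C4. Next to it stands C5, a ketone carbon with O1 and an ethyl group. The reaction as drawn is `CC[CH2:4][C@:7]([O-:9])([O:2]C)[C:5](CC)=[O:1]>>CC[CH2:4][C@:5](CC)([C:7](=[O:9])[O:2]C)[O-:1]`. As drawn, from left to right, this step is a 1,2-shift of a carbon group in the alkoxide adduct of an aliphatic 1,2-diketone, the migration step of the benzilic ester rearrangement. C4-C5 forms and C7-C4 breaks. C5-O1 drops to a single bond. O9-C7 rises to a double bond. In the product C5 carries O1 as the oxide, the ethyl group and the propyl group, and C7 is the ester carbon with O9 and O2.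

One saddle point connects these two structures. How high is it? What number does each kind of energy assign to it? What happens to that number when the level or the medium changes?

I fix my convention now: unless something else is named, barriers are counted from the reactant at its lowest located minimum and given in electronic energy, in a conductor-like polarizable continuum model of water, at ωB97M-V/def2-TZVP//B3LYP-D3(BJ)/ma-def2-SVP (with p functions on hydrogen); the geometries were optimised in that medium too. For this saddle point the calculation gives a 25.4 kcal/mol barrier in electronic energy above the reactant at its lowest located minimum at ωB97M-V/def2-TZVP//B3LYP-D3(BJ)/ma-def2-SVP (with p functions on hydrogen) in a conductor-like polarizable continuum model of water.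

Now I go through the kinds of energy, one at a time. Zero-point energy comes in here, and I write down a 24.4 kcal/mol barrier in electronic energy with zero-point energy above the reactant at its lowest located minimum at ωB97M-V/def2-TZVP//B3LYP-D3(BJ)/ma-def2-SVP (with p functions on hydrogen) in a conductor-like polarizable continuum model of water. Enthalpy is next, with a 24.3 kcal/mol barrier in enthalpy above the reactant at its lowest located minimum at ωB97M-V/def2-TZVP//B3LYP-D3(BJ)/ma-def2-SVP (with p functions on hydrogen) in a conductor-like polarizable continuum model of water.

Then free energy. The free energy of activation is the gap in Gibbs free energy between the saddle point and the reactant, and it is the quantity that enters a rate constant. The harmonic treatment yields a 24.7 kcal/mol barrier in free energy (harmonic, 1 atm) above the reactant at its lowest located minimum at ωB97M-V/def2-TZVP//B3LYP-D3(BJ)/ma-def2-SVP (with p functions on hydrogen) in a conductor-like polarizable continuum model of water. Treating the low modes differently, I note a 24.6 kcal/mol barrier in free energy (low modes after Grimme, 1 atm) above the reactant at its lowest located minimum at ωB97M-V/def2-TZVP//B3LYP-D3(BJ)/ma-def2-SVP (with p functions on hydrogen) in a conductor-like polarizable continuum model of water. Then I change the standard state. The harmonic treatment now yields a 24.7 kcal/mol barrier in free energy (harmonic, 1 M) above the reactant at its lowest located minimum at ωB97M-V/def2-TZVP//B3LYP-D3(BJ)/ma-def2-SVP (with p functions on hydrogen) in a conductor-like polarizable continuum model of water. With the low modes treated as before, I arrive at a 24.6 kcal/mol barrier in free energy (low modes after Grimme, 1 M) above the reactant at its lowest located minimum at ωB97M-V/def2-TZVP//B3LYP-D3(BJ)/ma-def2-SVP (with p functions on hydrogen) in a conductor-like polarizable continuum model of water.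

Next I keep the geometries and change the level. One set of structures, the saddle point and the minima on both sides as optimised at B3LYP-D3(BJ)/ma-def2-SVP (with p functions on hydrogen), gives a barrier in electronic energy above the reactant at its lowest located minimum in a conductor-like polarizable continuum model of water of 21.4 kcal/mol at B3LYP-D3(BJ)/ma-def2-SVP (with p functions on hydrogen), 20.3 kcal/mol at B3LYP-D3(BJ)/def2-TZVP, 24.1 kcal/mol at M06-2X/def2-TZVP and 25.4 kcal/mol at ωB97M-V/def2-TZVP.

Last, I change the medium on fixed geometries. The barrier, counted from the reactant at its lowest located minimum, rises by 2.2 kcal/mol on the way from the gas phase into a conductor-like polarizable continuum model of dichloromethane, at B3LYP-D3(BJ)/ma-def2-SVP (with p functions on hydrogen), both on the geometries optimised in a conductor-like polarizable continuum model of water, in electronic energy. Next, the barrier, counted from the reactant at its lowest located minimum, rises by 2.3 kcal/mol on the way from the gas phase into a conductor-like polarizable continuum model of acetonitrile, at B3LYP-D3(BJ)/ma-def2-SVP (with p functions on hydrogen), both on the geometries optimised in a conductor-like polarizable continuum model of water, in electronic energy. And finally, the barrier, counted from the reactant at its lowest located minimum, rises by 2.4 kcal/mol on the way from the gas phase into a conductor-like polarizable continuum model of water, at B3LYP-D3(BJ)/ma-def2-SVP (with p functions on hydrogen), both on the geometries optimised in a conductor-like polarizable continuum model of water, in electronic energy.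

Now to where the step leads. The step has a reaction energy of -8.1 kcal/mol in electronic energy between the minima at the two ends of the path at B3LYP-D3(BJ)/ma-def2-SVP (with p functions on hydrogen) in a conductor-like polarizable continuum model of water. It also has a reaction energy of -8.9 kcal/mol in electronic energy between the minima at the two ends of the path at ωB97M-V/def2-TZVP//B3LYP-D3(BJ)/ma-def2-SVP (with p functions on hydrogen) in a conductor-like polarizable continuum model of water.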